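Which bonds have to be made and broken in `CC(C)(C)[C:3](/[CH:6]=[N:7]/C)=[N+:2]=[N-:8]>>CC(C)(C)[c:3]1[cH:6][n:7](C)[n:8][n:2]1`? As drawn, from left to right, this step is a ring closure of an alpha-diazoimine to a 1,2,3-triazole. One bond forms: N7-N8, between the imine nitrogen and the end nitrogen of the diazo group. No bond is marked as breaking outright. Four other links, C6-C3, N7-C6, C3-N2 and N2-N8, stand on both sides of the arrow, and their bond orders change as they become aromatic. C3 carries the tert-butyl group and N7 the methyl group on both sides. The product holds a five-membered ring.

What has to be known about this closure? How high the saddle point stands, certainly, but a barrier is a difference between two energies. Which kind of energy is meant, counted from which zero, and at which level? What follows is electronic energy at ωB97M-V/def2-TZVP on geometries from B3LYP-D3(BJ)/def2-SVP in the gas phase wherever nothing else is named, with each barrier counted from the reactant at its lowest located minimum. On that footing, the ring closure faces a barrier of 10.3 kcal/mol in electronic energy above the reactant at its lowest located minimum at ωB97M-V/def2-TZVP//B3LYP-D3(BJ)/def2-SVP in the gas phase.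

That number counts electronic energy alone. What happens once vibrations enter? With the zero-point term, the step shows a barrier of 9.8 kcal/mol in electronic energy with zero-point energy above the reactant at its lowest located minimum at ωB97M-V/def2-TZVP//B3LYP-D3(BJ)/def2-SVP in the gas phase. As a cross-check, going from electronic energy to electronic energy with zero-point energy at B3LYP-D3(BJ)/def2-SVP in the gas phase moves the barrier, counted from the reactant at its lowest located minimum, by 0.6 kcal/mol, which counts as about the same. Next comes a barrier of 9.4 kcal/mol in enthalpy above the reactant at its lowest located minimum at ωB97M-V/def2-TZVP//B3LYP-D3(BJ)/def2-SVP in the gas phase. Likewise, going from electronic energy to enthalpy at B3LYP-D3(BJ)/def2-SVP in the gas phase moves the barrier, counted from the reactant at its lowest located minimum, by 0.9 kcal/mol, which counts as about the same.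

The sceptic now wants the quantity that enters a rate. The free energy of activation is the difference in Gibbs free energy between the transition state and the reactant. What value does the calculation find for this step? The harmonic treatment brings a barrier of 9.5 kcal/mol in free energy (harmonic, 1 atm) above the reactant at its lowest located minimum at ωB97M-V/def2-TZVP//B3LYP-D3(BJ)/def2-SVP in the gas phase. Alongside it, going from electronic energy to free energy (harmonic, 1 atm) at B3LYP-D3(BJ)/def2-SVP in the gas phase moves the barrier, counted from the reactant at its lowest located minimum, by 0.9 kcal/mol, which counts as about the same. And what of the low modes? Treated after Grimme, they give a barrier of 9.9 kcal/mol in free energy (low modes after Grimme, 1 atm) above the reactant at its lowest located minimum at ωB97M-V/def2-TZVP//B3LYP-D3(BJ)/def2-SVP in the gas phase. Here too there is a cross-check: going from electronic energy to free energy (low modes after Grimme, 1 atm) at B3LYP-D3(BJ)/def2-SVP in the gas phase moves the barrier, counted from the reactant at its lowest located minimum, by 0.5 kcal/mol, which counts as about the same. Does the standard state matter? With the other standard state, the harmonic treatment comes to a barrier of 9.5 kcal/mol in free energy (harmonic, 1 M) above the reactant at its lowest located minimum at ωB97M-V/def2-TZVP//B3LYP-D3(BJ)/def2-SVP in the gas phase. The treatment after Grimme then comes to a barrier of 9.9 kcal/mol in free energy (low modes after Grimme, 1 M) above the reactant at its lowest located minimum at ωB97M-V/def2-TZVP//B3LYP-D3(BJ)/def2-SVP in the gas phase.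

One question remains open about the barrier. Hold the saddle point and the minima fixed, change the method, and what becomes of the number? The barrier in electronic energy above the reactant at its lowest located minimum in the gas phase, always with the saddle point and the minima on both sides as optimised at B3LYP-D3(BJ)/def2-SVP, comes to 10.1 kcal/mol at B3LYP-D3(BJ)/def2-SVP, 9.5 kcal/mol at B3LYP-D3(BJ)/6-31G(d), 12.4 kcal/mol at M06-2X/6-31G(d), 10.2 kcal/mol at ωB97X-D/6-311+G(d,p) and 10.3 kcal/mol at ωB97M-V/def2-TZVP. Each of these can be set against the level of the geometries. To begin with, in electronic energy in the gas phase, the change from B3LYP-D3(BJ)/def2-SVP to B3LYP-D3(BJ)/6-31G(d)//B3LYP-D3(BJ)/def2-SVP moves the barrier, counted from the reactant at its lowest located minimum, by 0.5 kcal/mol, which counts as about the same. Next, in electronic energy in the gas phase, the change from B3LYP-D3(BJ)/def2-SVP to ωB97X-D/6-311+G(d,p)//B3LYP-D3(BJ)/def2-SVP moves the barrier, counted from the reactant at its lowest located minimum, by 0.2 kcal/mol, which counts as about the same. Finally, in electronic energy in the gas phase, the change from B3LYP-D3(BJ)/def2-SVP to M06-2X/6-31G(d)//B3LYP-D3(BJ)/def2-SVP raises the barrier, counted from the reactant at its lowest located minimum, by 2.4 kcal/mol.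

Where does the step lead once the ring has closed? The step has a reaction energy of -25.8 kcal/mol in electronic energy between the minima at the two ends of the path at B3LYP-D3(BJ)/def2-SVP in the gas phase. It also has a reaction energy of -30.2 kcal/mol in electronic energy between the minima at the two ends of the path at ωB97M-V/def2-TZVP//B3LYP-D3(BJ)/def2-SVP in the gas phase.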